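In `[N-:4]=[N+:1]=[N-:6].C[S+:2](C)[CH2:8]c1ccc([N+](=O)[O-])cc1>>O=[N+]([O-])c1ccc([CH2:8][N:4]=[N+:1]=[N-:6])cc1.C[S:2]C` two bonds have to change: N4-C8 forms and C8-S2 breaks. N4 is an end atom of the three-nitrogen anion, with N1 in the centre and N6 at the other end. C8 is the methylene carbon between the aromatic ring, which carries a nitro group at the opposite ring position, and the positively charged S2, which also holds two methyl groups. The step drawn here, read from left to right, is a bimolecular nucleophilic substitution at an onium salt by an anion.

How high, then, is the barrier of this step? A sceptic asks something else beforehand, because one saddle point can be quoted as several numbers, all of them correct. Which kind of energy is meant? From which zero is it counted? At which level of theory, and in which medium? Those terms have to be fixed at the outset: energies are given in electronic energy at ωB97M-V/def2-TZVP//B3LYP-D3(BJ)/ma-def2-SVP (with p functions on hydrogen) in a conductor-like polarizable continuum model of acetonitrile and a barrier is counted from the separated molecules, unless something else is named; the geometries were optimised in that medium too. Under them, the calculation assigns this step a barrier of 16.0 kcal/mol at ωB97M-V/def2-TZVP//B3LYP-D3(BJ)/ma-def2-SVP (with p functions on hydrogen) in a conductor-like polarizable continuum model of acetonitrile, in electronic energy, above the separated molecules.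

That figure describes bare electronic energy. What has to be known next is what each further term brings, one at a time. What happens once zero-point energy is counted? The computed value is a barrier of 15.1 kcal/mol at ωB97M-V/def2-TZVP//B3LYP-D3(BJ)/ma-def2-SVP (with p functions on hydrogen) in a conductor-like polarizable continuum model of acetonitrile, in electronic energy with zero-point energy, above the separated molecules. And what of enthalpy? Here the step stands at a barrier of 15.5 kcal/mol at ωB97M-V/def2-TZVP//B3LYP-D3(BJ)/ma-def2-SVP (with p functions on hydrogen) in a conductor-like polarizable continuum model of acetonitrile, in enthalpy, above the separated molecules.

The free energy of activation is the difference in Gibbs free energy between the saddle point and the starting molecules, the quantity that transition state theory ties to the rate constant. For this step, the climb comes out as a barrier of 23.0 kcal/mol at ωB97M-V/def2-TZVP//B3LYP-D3(BJ)/ma-def2-SVP (with p functions on hydrogen) in a conductor-like polarizable continuum model of acetonitrile, in free energy (harmonic, 1 atm), above the separated molecules. How much hangs on the treatment of the low modes? The alternative treatment yields a barrier of 24.3 kcal/mol at ωB97M-V/def2-TZVP//B3LYP-D3(BJ)/ma-def2-SVP (with p functions on hydrogen) in a conductor-like polarizable continuum model of acetonitrile, in free energy (low modes after Grimme, 1 atm), above the separated molecules. The standard state is the next thing to question. With the harmonic treatment, the other standard state brings a barrier of 21.1 kcal/mol at ωB97M-V/def2-TZVP//B3LYP-D3(BJ)/ma-def2-SVP (with p functions on hydrogen) in a conductor-like polarizable continuum model of acetonitrile, in free energy (harmonic, 1 M), above the separated molecules. Combining it with the low-mode treatment brings a barrier of 22.4 kcal/mol at ωB97M-V/def2-TZVP//B3LYP-D3(BJ)/ma-def2-SVP (with p functions on hydrogen) in a conductor-like polarizable continuum model of acetonitrile, in free energy (low modes after Grimme, 1 M), above the separated molecules.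

One choice is still untested, the electronic method itself. What happens when it is exchanged while every atom stays where it was? Keeping the structures of the saddle point and of the minima on both sides as B3LYP-D3(BJ)/ma-def2-SVP (with p functions on hydrogen) gave them, the barrier in electronic energy above the separated molecules in a conductor-like polarizable continuum model of acetonitrile is 9.3 kcal/mol at B3LYP-D3(BJ)/ma-def2-SVP (with p functions on hydrogen), 9.6 kcal/mol at B3LYP-D3(BJ)/def2-TZVP, 13.1 kcal/mol at PBE0-D3(BJ)/def2-TZVP and 16.0 kcal/mol at ωB97M-V/def2-TZVP.

Past the saddle point stand `[N-]=[N+]=NCc1ccc([N+](=O)[O-])cc1` and `CSC`. How do the minima at the two ends of the path compare? The geometry's own level assigns a reaction energy of -13.6 kcal/mol at B3LYP-D3(BJ)/ma-def2-SVP (with p functions on hydrogen) in a conductor-like polarizable continuum model of acetonitrile, in electronic energy, between the minima at the two ends of the path. The step closes with a reaction energy of -13.3 kcal/mol at ωB97M-V/def2-TZVP//B3LYP-D3(BJ)/ma-def2-SVP (with p functions on hydrogen) in a conductor-like polarizable continuum model of acetonitrile, in electronic energy, between the minima at the two ends of the path.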